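Start with what sits on the reacting atoms in `C[BH-:8](C)[N+:7](c1ccco1)=[CH2:6]`. C6 is a methylene end, carrying two hydrogens and joined by a double bond to N7. N7 carries a formal positive charge, B8, and a furan ring attached through the ring carbon next to the oxygen. B8, the direct neighbour of N7, carries a formal negative charge, two methyl groups and the hydrogen H8. The product as drawn is `C[B:8](C)[N:7](c1ccco1)[CH3:6]`. The step drawn here, read from left to right, is a hydride shift from boron to carbon in the Lewis adduct of a borane and an imine. The step starts from the Lewis adduct of the borane and the imine, and the B-N bond stays; the saddle point and the path are computed here for that adduct alone, in the gas phase. In this step the B8-H8 bond breaks and the H8-C6 bond forms, while C6-N7 drops to a single bond. What is new in the product is a methyl group on N7, made from C6 and its three hydrogens. B8 now has three neighbours in place of four, the two methyl groups and N7, and neither B8 nor N7 bears a formal charge. Gas phase, electronic energies, barriers from the reactant at its lowest located minimum; the geometries come from B3LYP-D3(BJ)/def2-SVP. Between B3LYP/def2-SVP and B3LYP-D3(BJ)/def2-SVP this step's barrier moves by -0.2 kcal/mol: from 23.7 kcal/mol to 23.5 kcal/mol. The median move among 108 steps of its class computed alike is 0.0 kcal/mol; the middle eight tenths reach from -0.5 kcal/mol to +0.6 kcal/mol: this step lies inside that span. The class's median move, 0.0 kcal/mol, is slight, and the allowance is what counts; the B3LYP-D3(BJ)/def2-SVP barrier of a next step computed alike is estimated from its B3LYP/def2-SVP barrier by adding the class's median, and 0.6 kcal/mol is the allowance: the sum lay that near in eight of ten or more of the steps counted. With no median added, this step's two barriers, 23.7 kcal/mol and 23.5 kcal/mol, are 0.2 kcal/mol apart; once the median is added the distance is 0.2 kcal/mol (the sum: 23.7 kcal/mol): within the allowance. The 108 steps counted include this step.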